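`C1C[C:2](=[O+:9][O-:7])C1`

Two ring methylene groups flank C2 in the four-membered carbocycle of `[O-:7][O+:9]=[C:2]1CCC1`, and the same atom carries a double bond to O9, which bears a formal positive charge and is bonded in turn to the terminal O7, with a formal negative charge; the reaction as drawn is `C1C[C:2](=[O+:9][O-:7])C1>>C1C[C:2]2(C1)[O:7][O:9]2`. The step drawn here, read from left to right, is a closure of a carbonyl oxide to a dioxirane. The new bond C2-O7 forms between the ring carbon and the terminal oxygen, and C2-O9 drops to a single bond. What is new in `C1C[C:2]2(C1)[O:7][O:9]2` is a three-membered ring of C2, O7 and O9, which shares only C2 with the carbocycle. C2 now bears two oxygens and two ring carbons, and each oxygen has two single bonds and no formal charge. Barriers from the reactant at its lowest located minimum, in electronic energy, in the gas phase, on geometries optimised at B3LYP-D3(BJ)/def2-SVP. 19.4 kcal/mol at M06-2X/def2-TZVP, 16.8 kcal/mol at ωB97M-V/def2-TZVP: this step's barrier moves by -2.6 kcal/mol between the two. For that change the class's median is -2.5 kcal/mol over 32 steps computed alike; eight of ten lie between -2.8 kcal/mol and -2.3 kcal/mol; this step lies inside that span. What carries over to a next step computed alike is the barrier at M06-2X/def2-TZVP plus the class's median, with an allowance of 0.3 kcal/mol, as an estimate of the barrier at ωB97M-V/def2-TZVP: among the steps counted the allowance covered eight of ten or more. With no median added, this step's two barriers, 19.4 kcal/mol and 16.8 kcal/mol, are 2.6 kcal/mol apart; once the median is added the distance is 0.1 kcal/mol (the sum: 16.9 kcal/mol): within the allowance. This step is one of the 32 steps counted.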